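What changes in this molecule when its silyl group passes from one oxygen to the other, and how high is the barrier?

Start with what sits at the reacting atoms in `CCC[C:3](=[O:2])/[CH:1]=[CH:8]\[O:5][Si:6](C)(C)C>>CCC/[C:3]([O:2][Si:6](C)(C)C)=[CH:1]/[CH:8]=[O:5]`: a propyl chain on C3, one hydrogen each on C1 and C8, and three methyl groups on Si6.

The step drawn here, read from left to right, is a 1,5-shift of a silyl group between the two oxygens of a silyl enol ether of a 1,3-dicarbonyl compound.

Now go through the reactant `CCC[C:3](=[O:2])/[CH:1]=[CH:8]\[O:5][Si:6](C)(C)C` atom by atom. C3 is a ketone carbon: it carries the propyl chain, a double bond to O2 and a single bond to C1. C1 is double-bonded to C8, and the drawing places C3 and O5 on the same side of that double bond. C8 carries O5 by a single bond, and O5 carries Si6, the silicon of the trimethylsilyl group. Count along the chain from O2 to O5 and you pass C3, C1 and C8: five atoms in all, with an oxygen at each end. One of those oxygens bears silicon and the other bears none.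

The silicon changes partners: O2-Si6 forms and O5-Si6 breaks. The four bonds of the chain change in the same step: O2-C3 drops to a single bond, C3-C1 rises to a double bond, C1-C8 drops to a single bond, and C8-O5 rises to a double bond. No bond to the propyl chain, to the methyl groups or to the hydrogens on C1 and C8 is touched. Nothing joins the molecule and nothing leaves it, so the two sides of the arrow are isomers.

What is new in the product `CCC/[C:3](=[CH:1]/[CH:8]=[O:5])[O:2][Si:6](C)(C)C` is an aldehyde group at C8, with O5 as its carbonyl oxygen, and a silyl enol ether at C3, which now bears the propyl chain and O2 with the trimethylsilyl group on it. The drawing places O2 and C8 on the same side of the new double bond.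

In this class one molecule passes through the saddle point; level, geometries and harmonic frequencies: B3LYP-D3(BJ)/def2-SVP; an ideal gas, 298.15 K, 1 atm; barriers count from the reactant at its lowest located minimum. From electronic to Gibbs free energy a barrier adds three changes: zero-point energy, thermal enthalpy, and entropy times minus the temperature. 10.8 kcal/mol in electronic energy, 13.0 kcal/mol in free energy: a correction of +2.2 kcal/mol. By itself the entropy term is +2.7 kcal/mol: on one molecule's way to the saddle point, translation and nearly all rotation stay as they were. 106 reactions of the class are counted: their median correction is +1.2 kcal/mol, and four of five run from +0.4 kcal/mol to +2.2 kcal/mol; here it lies at the upper end of that range. Among these reactions a correction of +1.2 kcal/mol brought the electronic barrier to the one in free energy, within a margin of 1.0 kcal/mol, in at least four cases in five. For this reaction the sum is 12.0 kcal/mol, the computed barrier 13.0 kcal/mol: a gap of 1.0 kcal/mol, inside the margin.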